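Here is the step on the board: `C[C:2]#[N+:7][CH-:10]/[CH:9]=[C:1](/c1ccoc1)[CH3:3]>>C/[CH:2]=[N:7]/[CH:10]=[CH:9]\[C:1](c1ccoc1)=[CH2:3]`. On the left, C1 carries a furan ring and the methyl group of C3, and a double bond joins it to C9. C9 is bonded to C10, which bears the formal negative charge. C10 is bonded to N7, which bears the formal positive charge, and a triple bond joins N7 to C2, which carries a second methyl group.

As drawn, from left to right, this step is a [1,6] shift of hydrogen from a methyl group, cis to the dipole on the far carbon of the vinyl group, to the nitrile carbon of a C-vinyl nitrile ylide, giving a 2-azatriene.

So H3-C3 breaks and H3-C2 forms. In the drawing, C3-C1 rises to a double bond, C1-C9 drops to a single bond, C9-C10 rises to a double bond and C2-N7 drops from a triple to a double bond.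

Where does the hydrogen stand between its two carbons at the saddle point? How far has each of the two bonds come? And what charge does H3 carry on its way across?

The optimised saddle point has a single imaginary frequency of 1062i cm-1, and in it H3-C2 at the transition state, 1.43 Å, is longer than H3-C3, 1.30 Å. For the progress of the bonds we need a yardstick: by bond order is meant the Wiberg bond order in the IAO basis, by charge the IAO charge, at B3LYP-D3(BJ)/def2-SVP. At the transition state, H3-C3 and H3-C2 are about equally far along. On average the two forming and breaking bonds stand at 43% of their change in bond order at the transition state, and this is a central transition state. Along the chain of carbons we read C3-C1 with a bond order of 1.23 at the transition state and C1-C9 with a bond order of 1.45. On the moving hydrogen the calculation places 0.13 e on H3 at the reactant end of the path and 0.13 e on H3 at the transition state. The path has a single stage.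

How high is the climb, and where does the step end? Energies are given in enthalpy at ωB97M-V/def2-TZVP//B3LYP-D3(BJ)/def2-SVP in the gas phase and a barrier is counted from the minimum at the reactant end of the path, unless something else is named. The molecule faces a barrier of 9.6 kcal/mol above the minimum at the reactant end of the path, in enthalpy at ωB97M-V/def2-TZVP//B3LYP-D3(BJ)/def2-SVP in the gas phase. The step closes with a reaction energy that comes to -22.8 kcal/mol between the minima at the two ends of the path, in enthalpy at ωB97M-V/def2-TZVP//B3LYP-D3(BJ)/def2-SVP in the gas phase.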